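In the reaction as drawn, `C[C@@H:6](c1ccoc1)[OH:9].C[N:5]=[CH2:1]>>C[C:6](c1ccoc1)=[O:9].C[NH:5][CH3:1]`, C6 of the alcohol `C[C@H:6]([OH:9])c1ccoc1` carries a methyl group, a furan ring, the hydroxyl oxygen O9 and the hydrogen H6, and O9 in turn carries H9. The imine `[CH2:1]=[N:5]C` has a methylene end at C1, double-bonded to N5, and N5 bears a methyl group. On the product side stand the ketone `CC(=O)c1ccoc1` and the amine `CNC`. As drawn, from left to right, this step is an uncatalysed transfer of two hydrogens from an alcohol to an imine.

The furan ring is bonded to C6 through a ring carbon that has no bond to the ring oxygen. C6 is a stereocentre in the alcohol as drawn; in the ketone it has three neighbours, the methyl group, the furan ring and O9. H6 passes from C6 to C1: H6-C6 breaks and H6-C1 forms. H9 passes from O9 to N5: O9-H9 breaks and H9-N5 forms. C6-O9 rises to a double bond, the carbonyl group of the ketone. C1-N5 drops to a single bond. N5 in the amine has three neighbours: the carbon of the methyl group it bore in the imine, C1, now a second methyl group, and H9.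

The energies are electronic, in the gas phase; a reaction energy is the difference between the separate, relaxed molecules of the two sides; both levels are run on one set of geometries, from B3LYP-D3(BJ)/def2-SVP. This step's reaction energy is -12.8 kcal/mol at M06-2X/def2-TZVP and -13.8 kcal/mol at ωB97M-V/def2-TZVP: a shift of -1.0 kcal/mol. In this class, with 168 steps counted, shifts run from -1.6 kcal/mol to -0.9 kcal/mol in eight cases of ten, with a median of -1.2 kcal/mol; this step, one of those counted, lies inside that span. As to a further step of the class, the class's rule gives that step's reaction energy at ωB97M-V/def2-TZVP as the one at M06-2X/def2-TZVP less 1.2 kcal/mol; 0.4 kcal/mol is the margin, that span's farthest reach from its median; that margin is on the change of level alone. For this step the rule yields -12.8 kcal/mol less 1.2 kcal/mol, that is -14.0 kcal/mol; at ωB97M-V/def2-TZVP the calculation gives -13.8 kcal/mol, 0.2 kcal/mol away, inside the margin.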